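`O=CO[CH2:4][N:5]=[CH2:7]`

Two bonds carry this step. C4-H4 breaks, and N5-H4 forms. I write the reactant down: `O=CO[CH2:4][N:5]=[CH2:7]`. C4 is a methylene carbon. It is bonded to the ester oxygen on one side and to N5 on the other. N5 is doubly bonded to the methylene end C7. H4 sits on C4, and C4 is the direct neighbour of N5. The hydrogen therefore moves from one atom to the atom next door.

What does that leave? I draw the product: `[O-]/C=[O+]/[CH-:4][NH+:5]=[CH2:7]`. C4 now bears a negative formal charge and N5 a positive one. The formate part is drawn with a positive oxygen and a negative oxygen. No atom leaves the molecule. It is an isomerisation.

What ring do the reacting atoms make at the saddle point? C4, H4 and N5 form a ring of three atoms there. I commit to that picture: one hydrogen bridging two bonded atoms.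

The saddle point and the minima on both sides were optimised at B3LYP-D3(BJ)/def2-SVP in the gas phase. The other levels are single points on those geometries. Now I need energies, and a convention comes with them: what follows is electronic energy at B3LYP-D3(BJ)/def2-SVP in the gas phase wherever nothing else is named, with each barrier counted from the minimum at the reactant end of the path.

How high is the climb from the reactant minimum, and how does the number move from one functional to another? For this hydrogen shift, with the saddle point and the minima on both sides kept as optimised at B3LYP-D3(BJ)/def2-SVP, the barrier in electronic energy above the minimum at the reactant end of the path in the gas phase comes to 69.9 kcal/mol at M06-2X/def2-TZVP, 71.0 kcal/mol at ωB97M-V/def2-TZVP and 66.4 kcal/mol at B3LYP-D3(BJ)/def2-SVP.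

What does the step cost between its two ends? For the geometry's own level the calculation gives a reaction energy of 30.3 kcal/mol in electronic energy between the minima at the two ends of the path at B3LYP-D3(BJ)/def2-SVP in the gas phase. Next, for the same pair of minima, the calculation gives a reaction energy of 35.0 kcal/mol in electronic energy between the minima at the two ends of the path at M06-2X/def2-TZVP//B3LYP-D3(BJ)/def2-SVP in the gas phase. For the third functional it gives a reaction energy of 36.5 kcal/mol in electronic energy between the minima at the two ends of the path at ωB97M-V/def2-TZVP//B3LYP-D3(BJ)/def2-SVP in the gas phase.

Now the shifts of the barrier against the geometry's own level, in the same order. According to the calculation, going from B3LYP-D3(BJ)/def2-SVP to M06-2X/def2-TZVP//B3LYP-D3(BJ)/def2-SVP, in electronic energy in the gas phase, raises the barrier, counted from the minimum at the reactant end of the path, by 3.6 kcal/mol. Likewise, going from B3LYP-D3(BJ)/def2-SVP to ωB97M-V/def2-TZVP//B3LYP-D3(BJ)/def2-SVP, in electronic energy in the gas phase, raises the barrier, counted from the minimum at the reactant end of the path, by 4.6 kcal/mol.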